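The forecaster had before it only the two drawn structures, the list of bonds that change, and the question of how high the saddle point lies and what it looks like. No energy and no computed geometry was available to it. The reactant is `Nc1[cH:7][o:3][cH:5][n:8]1`, a five-membered ring that holds O3, C5, N8 and C7 and carries an amino group on the remaining ring carbon. The product is `NC1=[CH:7][N:8]1[CH:5]=[O:3]`, a three-membered ring whose nitrogen N8 bears a formyl group made of C5 and O3. Written with labels, the step is `Nc1[n:8][cH:5][o:3][cH:7]1>>NC1=[CH:7][N:8]1[CH:5]=[O:3]`. C7-O3 breaks and C7-N8 forms, and the four reacting atoms make up a four-membered ring at the transition state.

The forecaster reasoned that the reactant owes its stability to a delocalized ring that the amino group supports further. It reasoned that the product would be a poor exchange for this, a small ring with a nitrogen lone pair set next to an endocyclic double bond. The forecaster thought that the formyl group and the amino group could soften this arrangement, but it expected that they would not make up for what is given away. The forecaster concluded that the climb should be of the kind that goes with the thermal opening of a heteroaromatic ring. It expected a saddle point that would look like the product rather than the reactant. The forecaster reasoned that the forming contact should then already be drawn in at the saddle point, and that the breaking bond should be stretched and should be the longer of the two.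

The geometry comes first. The calculation starts from C7-O3 measuring 1.38 Å at the reactant end of the path and ends with C7-N8 measuring 1.54 Å at the product end of the path. Between them, the saddle point shows C7-N8 at 2.09 Å and C7-O3 at 2.79 Å at the transition state. How the electrons are distributed at that point is a separate question, and for it the charges are IAO charges and the bond orders are of Wiberg's kind, in the IAO basis, at B3LYP-D3(BJ)/def2-SVP. The calculation gives a bond order of 0.57 for C7-N8 at the transition state and a bond order of 0.08 for C7-O3. Expressed as progress, C7-N8 has covered 63% of the way to its product bond order, while C7-O3 has covered 94% of the way to its product bond order. On the sequence of the two, at the transition state, C7-O3 is further along than C7-N8. The formyl unit is also visible in the calculation, with a bond order of 1.76 for O3-C5 at the transition state and a bond order of 1.19 for C5-N8. The oxygen that leaves C7 carries a charge of -0.24 e on O3 at the reactant end of the path and a charge of -0.44 e on O3 at the transition state.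

The energies remain. For these, energies are given in electronic energy at ωB97M-V/def2-TZVP//B3LYP-D3(BJ)/def2-SVP in the gas phase, unless something else is named, and a barrier is counted from the minimum at the reactant end of the path. The calculation gives a reaction energy of 69.6 kcal/mol in electronic energy between the minima at the two ends of the path at ωB97M-V/def2-TZVP//B3LYP-D3(BJ)/def2-SVP in the gas phase. As for the height of the saddle point and its dependence on the functional, the same saddle point gives a barrier in electronic energy above the minimum at the reactant end of the path in the gas phase of 77.8 kcal/mol at B3LYP-D3(BJ)/def2-SVP, 84.6 kcal/mol at M06-2X/def2-TZVP and 81.9 kcal/mol at ωB97M-V/def2-TZVP.

The guesses can now be taken one by one. On the height, the blind forecast of 68.0 kcal/mol for the barrier in electronic energy above the minimum at the reactant end of the path at ωB97M-V/def2-TZVP//B3LYP-D3(BJ)/def2-SVP in the gas phase came out 13.9 kcal/mol too low. On the place of the saddle point along the path, the blind forecast that the transition state would be late holds: the saddle point is late. For the forming bond, the blind forecast of 1.78 Å for C7-N8 at the transition state came out 0.31 Å too short. For the breaking bond, the forecast of 2.00 Å for C7-O3 came out 0.79 Å too short.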